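`[H]/N=[C:3](/N)[C:4](=C)[C:9](C)=[O:5]`

What has to happen to the atoms? C3-O5 forms and C3-C4 breaks. Those are the two bonds made and unmade, and both involve C3, the carbon that bears the imine nitrogen and the amino nitrogen. C3 leaves C4 and arrives at O5. Between C4 and O5 stands C9, the carbonyl carbon. As drawn, C9-O5 drops to a single bond, and the bond from C9 to C4 rises to a double bond. C4 already carries a double bond to a terminal methylene carbon, so the product has two cumulated double bonds at C4. The reacting atoms C3, C4, C9 and O5 form a ring of four atoms at the transition state in each of the four members.

A written example helps before anything is asked. The methyl member reads `[H]/N=[C:3](/N)[C:4](=C)[C:9](C)=[O:5]>>[H]/N=[C:3](/N)[O:5][C:9](C)=[C:4]=C`.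

What differs from member to member? Only the group on C9. In the methyl member the reactant is `[H]/N=[C:3](/N)[C:4](=C)[C:9](C)=[O:5]`, and C9 bears a carbon. In the hydrogen member, `[H]/N=[C:3](/N)[C:4](=C)[CH:9]=[O:5]`, C9 bears a hydrogen atom. In the amino member, `[H]/N=[C:3](/N)[C:4](=C)[C:9](N)=[O:5]`, a nitrogen is attached to C9, and in the hydroxy member, `[H]/N=[C:3](/N)[C:4](=C)[C:9](=[O:5])O`, an oxygen. The varied group therefore sits directly on one of the four ring atoms, on the one that neither makes nor gives up a bond to C3. It is one bond away from O5 and one bond away from C4. As drawn, the members fall into two groups: methyl and hydrogen, where the atom on C9 has no lone pair, and amino and hydroxy, where it has one. In the products the same group stands on the carbon that joins the new ether oxygen to the cumulated double bonds, as in `[H]/N=C(/N)OC(N)=C=C`.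

How high is the climb, and does the grouping by the drawn structures reappear in it? A convention is needed before any energy can be read: barriers are counted from the minimum at the reactant end of the path; unless something else is named they are given in electronic energy, in the gas phase, at ωB97M-V/def2-TZVP//B3LYP-D3(BJ)/def2-SVP. With that settled, the four members stand as follows, in rising order of the barrier in electronic energy above the minimum at the reactant end of the path at ωB97M-V/def2-TZVP//B3LYP-D3(BJ)/def2-SVP in the gas phase: the amino member, 80.8 kcal/mol, and the methyl member, 81.8 kcal/mol, about the same; the hydrogen member, 84.6 kcal/mol; the hydroxy member, 88.9 kcal/mol. How wide is the spread? The calculation finds a range of 8.1 kcal/mol between the lowest and the highest value of the barrier in electronic energy above the minimum at the reactant end of the path at ωB97M-V/def2-TZVP//B3LYP-D3(BJ)/def2-SVP in the gas phase in the series.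

What has to be known next is where each path ends. The products differ in the same group as the reactants, and their energies are a separate question from the barriers. For the four members the computed values are, in rising order of the reaction energy in electronic energy between the minima at the two ends of the path at ωB97M-V/def2-TZVP//B3LYP-D3(BJ)/def2-SVP in the gas phase: the methyl member, 28.0 kcal/mol, and the hydrogen member, 28.4 kcal/mol, about the same; the amino member, 42.8 kcal/mol; the hydroxy member, 48.0 kcal/mol.

An energy says nothing on what the four ring atoms are doing at the saddle point. For that a measure of bonding is required: by bond order is meant the Wiberg bond order in the IAO basis, at B3LYP-D3(BJ)/def2-SVP. Two bonds are to be asked about, the one that C3 gives up and the one that it takes on.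

Which of them has come further in the methyl member? Here C3-C4 stands at 72% of its change in bond order at the transition state of the methyl member, while C3-O5 stands at 41% of its change in bond order. In the computed bond orders, at the transition state of the methyl member, C3-C4 is further along than C3-O5.

Is that particular to the methyl group? In the hydrogen member C3-C4 stands at 74% of its change in bond order at the transition state of the hydrogen member, and C3-O5 stands at 35% of its change in bond order. How evenly the bonds change there is expressed by a synchronicity of 0.65 at the transition state of the hydrogen member.

What of the two members with a lone pair next to C9? For the amino group, C3-C4 stands at 74% of its change in bond order at the transition state of the amino member, and C3-O5 stands at 48% of its change in bond order. The evenness comes out as a synchronicity of 0.78 at the transition state of the amino member, and the transition state of the amino member is late. For the hydroxy group, C3-C4 stands at 79% of its change in bond order at the transition state of the hydroxy member, and C3-O5 stands at 40% of its change in bond order. On the position along the path, the transition state of the hydroxy member is central.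

Four values now stand for the new bond to oxygen, one for each member. Does the share of its change that C3-O5 has made at the transition state go along with the barrier?

Among the four members, in every pair that differs in both, the lower barrier in electronic energy above the minimum at the reactant end of the path at ωB97M-V/def2-TZVP//B3LYP-D3(BJ)/def2-SVP in the gas phase goes with the larger share of its change in bond order that C3-O5 has made at the transition state; in two further pairs the barrier differs though that share does not.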